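I read the groups off the drawing first: `C[c:5]1[n:2][n:1][cH:11][n:10][n:9]1.Cl[C:7]#[CH:4]>>C[C@:5]12[N:2]=[N:1][C@H:11]([N:10]=[N:9]1)[CH:4]=[C:7]2Cl`. The left partner is a six-membered ring with four nitrogens. C5 carries a methyl group and sits between N2 and N9. C11 carries a hydrogen and sits between N1 and N10. In the other partner, C7 carries chlorine and C4 carries a hydrogen. The step drawn here, read from left to right, is a Diels-Alder reaction of an azine with an alkyne. Two bonds form: C5-C7 and C11-C4. N2-N1 and N9-N10 gain double-bond character. C7-C4 goes from a triple bond as drawn to a double bond.

That is the drawing. Now I set down what a forecaster reasoned from these structures, so that I have something to test. The forecaster reasoned that the four ring nitrogens would make the ring the electron acceptor. The forecaster thought that chlorine on C7 should help a little. It thought that the methyl on C5 should hurt a little. It expected a barrier typical of such a ring with a moderately activated alkyne. The forecaster argued that the lone pair of chlorine should push electron density onto C4. It judged that C11 would be the more electrophilic ring carbon. It concluded that C11-C4 would change before C5-C7. It expected one stage, with one transition state and no intermediate. The forecaster reasoned that the pi system of the ring and the pi bond of the alkyne would both have to be disturbed. It expected a central transition state.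

Now I walk the path, starting from the reactant end. I need the ground rules for the numbers: unless something else is named, an energy here is an electronic energy at B3LYP-D3(BJ)/def2-SVP in the gas phase and a barrier is counted from the complex of the two partners. By bond order is meant the Wiberg bond order in the IAO basis, by charge the IAO charge.

I fix on C5-C7 and C11-C4: 26% of the way along the stretch of the path in which the bonds change, the electronic energy at B3LYP-D3(BJ)/def2-SVP in the gas phase lies 19.4 kcal/mol above the complex of the two partners; C5-C7 measures 2.49 Å (bond order 0.14), C11-C4 measures 2.23 Å (0.21).

Where does the transition state lie? The transition state is reached at 37% of the stretch of the path in which the bonds change. As for its position, the blind forecast that the transition state would be central does not hold: early or late is judged here by the bond orders: on average the two forming bonds have come 29% of their way at the transition state (early under 40%, late over 60%), which makes it early; the place on the way, in per cent of the stretch, is a second measure.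

How high is that point? The calculation gives a 24.3 kcal/mol barrier above the complex of the two partners, in electronic energy at ωB97M-V/def2-TZVP//B3LYP-D3(BJ)/def2-SVP in the gas phase. The path itself carries a 21.2 kcal/mol barrier above the complex of the two partners, in electronic energy at B3LYP-D3(BJ)/def2-SVP in the gas phase. The blind forecast of 22.0 kcal/mol for the barrier in electronic energy above the complex of the two partners at B3LYP-D3(BJ)/def2-SVP in the gas phase turned out 0.8 kcal/mol too high, which counts as a hit.

Do the bonds change in one go or one after the other? The blind forecast that the path would run in one stage holds: along the path the bonds change in one stage. The forecast that C11-C4 would change before C5-C7 along the path has the numbers leaning its way: they put C11-C4 ahead, though not by enough on every measure for a firm call.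

I return to C5-C7 and C11-C4: 76% of the way along the stretch of the path in which the bonds change, the electronic energy at B3LYP-D3(BJ)/def2-SVP in the gas phase lies 8.9 kcal/mol below the complex of the two partners; C5-C7 measures 1.92 Å (bond order 0.73), C11-C4 measures 1.66 Å (0.88).

From the point at 76% of that stretch the energy has 31.2 kcal/mol yet to fall to the minimum at the product end of the path. The step comes out at a -40.1 kcal/mol reaction energy between the minima at the two ends of the path, in electronic energy at B3LYP-D3(BJ)/def2-SVP in the gas phase.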